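How far along its path does the saddle point of this step lie, how does that go with the reaction energy, and does this step go with its class?

The groups at the reacting atoms can be read off the reaction as drawn: `N#Cc1cccc([C@@H:4]2[CH2:1][C:8](=O)[O:6]2)c1>>N#Cc1cccc([CH:4]=[CH2:1])c1.O=[C:8]=[O:6]`. As drawn, from left to right, this step is a loss of carbon dioxide from a beta-lactone ([2+2] cycloreversion to an alkene).

C4 bears an aryl group, a benzene ring with a cyano group meta to the ring carbon joined to C4, and it also carries one hydrogen. C4 is a stereocentre in the reactant. Next to it stands C1, a methylene carbon with two hydrogens and no other substituent. C8 is the carbonyl carbon of the lactone: it bears an unlabelled oxygen by a double bond, and it is joined to C1 and to O6. O6 is the ring oxygen, bonded to C8 and to C4, with nothing else on it. The reactant contains one four-membered ring, the lactone, and one six-membered ring, the benzene ring. No atom in any of the three molecules bears a formal charge.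

Now the changes at these atoms. Two bonds break: C1-C8 is lost, and C4-O6 is lost. These two bonds share no atom. The remaining two sides of the lactone ring stay in place: C1-C4 rises to a double bond, and O6-C8 rises to a double bond. One molecule therefore gives two. C4 and C1 end up as the carbons of the alkene, and C8 and O6 end up in carbon dioxide. In the alkene, C4 still bears the aryl group and its hydrogen, and C1 is a methylene end with its two hydrogens. C4 is no longer a stereocentre there. In carbon dioxide, C8 bears two oxygens, O6 and the unlabelled one, whose double bond to C8 is drawn on both sides of the arrow. The benzene ring and the cyano group come through as drawn, and none of their bonds is among those that change. The carbons balance: ten in the reactant, nine in the alkene and one in carbon dioxide.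

A bond's progress is the share made of its change in Wiberg bond order from end to end of the path; the energies, electronic, in the gas phase, at B3LYP-D3(BJ)/def2-SVP, count from the minimum at the reactant end of the path. This step's barrier is 34.2 kcal/mol and its reaction energy -16.6 kcal/mol. At the saddle point C1-C8 measures 1.74 Å (bond order 0.61) and C4-O6 measures 2.22 Å (bond order 0.18). The 142 steps of its class, computed alike, have a median of 59% for how far the two breaking bonds have come at the saddle point, and eight of ten lie between 57% and 60%; here it is 58% on the mean: this step lies at the lower edge of that span, within a point of its end. Halved at the median of their reaction energies, -14.7 kcal/mol, these steps show a median of 59% at the saddle points of the more downhill half and of 59% in the other half: within a point of each other: in this class the two halves do not part; this step is of the more downhill half. Its class beside two others computed alike, in the order of their median reaction energies; each gives that median and the median of how far the bonds have come at the saddle points: 46 steps of the kind a 1,3-dipolar cycloaddition of a nitrile ylide to an alkyne: -91.5 kcal/mol, 16%; this step's own class, 142 steps: -14.7 kcal/mol, 59%; 143 steps of the kind a [2+2] cycloreversion of a beta-lactone to a ketene and a carbonyl compound: +25.4 kcal/mol, 62%. Of every 100 steps of this step's class 0 have the bond in C1-C8's place further along at the saddle point, 98 the one in C4-O6's place, and in 2 the two are level or no call can be made; in this step C4-O6 is the further along. A next step of this step's class has 2 points to allow for around the class's median: eight of ten or more of its steps keep within that.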